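Picture the forecaster's first thought on seeing the two structures: it reasoned that this would be a cycloaddition in which a four-carbon diene meets the carbonyl group of an aldehyde. You can read the bookkeeping off the drawings yourself. Partner A is `[CH2:2]=[CH:7][C:4](=[CH2:8])Cl`, which bears C2, C4, C7 and C8, and partner B is `[O:3]=[CH:1]C1CC1`, which bears C1 and O3. Two new bonds appear, C2-C1 forms and C8-O3 forms, and the product is a ring of six atoms with one oxygen in it. The chlorine stays on C4, and the cyclopropyl ring stays on C1.

How did the reasoning go from there? The forecaster argued that the carbonyl carbon should be the end that attracts the diene terminus. It therefore expected C2-C1 to be tighter at the saddle point, and it expected C8-O3 to be considerably more stretched. The forecaster thought that the chlorine would leave the diene only moderately activated. It reasoned that the cyclopropyl group should dampen the pull of the carbonyl carbon. With no acid to help, the forecaster expected a fairly demanding climb. Since neither new bond would be close to its final length, the forecaster judged that the saddle point should be central.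

Now to the calculation, and geometry comes first. The reacting atoms form a ring of six atoms at the saddle point, in the endo arrangement, and the optimised structure has C2-C1 measuring 2.05 Å at the transition state. On that carbon-carbon distance, the forecast of 2.05 Å for C2-C1 was exactly right, which counts as a hit. What about the oxygen end? There the same structure shows C8-O3 measuring 1.97 Å. The forecast of 2.30 Å for C8-O3 was 0.33 Å too long. For scale, you can set these beside C2-C1 measuring 1.53 Å at the product end of the path and C8-O3 measuring 1.41 Å.

How high is the climb? A word on conventions before any energy: what follows is electronic energy at ωB97M-V/def2-TZVP on geometries from B3LYP-D3(BJ)/def2-SVP in the gas phase wherever nothing else is named, with each barrier counted from the separated molecules. Start with the geometry level, which yields a barrier in electronic energy above the separated molecules at B3LYP-D3(BJ)/def2-SVP in the gas phase that comes to 25.1 kcal/mol. You can take that number apart: the 28.1 kcal/mol of electronic energy to distort partner A, the 15.8 kcal/mol of electronic energy to distort partner B and the electronic interaction energy of -18.8 kcal/mol between them add up to the barrier of 25.1 kcal/mol in electronic energy above the separated molecules at B3LYP-D3(BJ)/def2-SVP in the gas phase. The refined energy is a barrier in electronic energy above the separated molecules at ωB97M-V/def2-TZVP//B3LYP-D3(BJ)/def2-SVP in the gas phase that comes to 29.9 kcal/mol. As to this height, the blind forecast of 28.0 kcal/mol for the barrier in electronic energy above the separated molecules at ωB97M-V/def2-TZVP//B3LYP-D3(BJ)/def2-SVP in the gas phase was 1.9 kcal/mol too low, which counts as a hit. Beyond the saddle point lies the product, with a -25.2 kcal/mol reaction energy in electronic energy between the separate, relaxed molecules of the two sides at ωB97M-V/def2-TZVP//B3LYP-D3(BJ)/def2-SVP in the gas phase.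

How far have the bonds come at the top? You need to know what is being counted: the bond orders are of Wiberg's kind, in the IAO basis and the charges are IAO charges, at B3LYP-D3(BJ)/def2-SVP. By that count, C2-C1 stands at 47% of its change in bond order at the transition state, and C8-O3 stands at 41% of its change in bond order. In the calculation, the two forming bonds have made 44% of their change in bond order on average. Where does that leave the saddle point between the two sides? The blind forecast that the transition state would be central holds: the transition state is central.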